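Start with what sits on the reacting atoms in `CC(C)(C)[N+:2](=[CH2:3])[O-:8].c1coc([C:5]#[CH:1])n1>>CC(C)(C)[N:2]1[CH2:3][CH:1]=[C:5](c2ncco2)[O:8]1`. On the left you have a nitrogen, N2, with a formal positive charge and a tert-butyl group. It is double-bonded to C3, a methylene end, and singly bonded to O8, which carries a formal negative charge. In the other molecule, C1 is the bare terminal carbon of the triple bond. Its neighbour C5 bears a five-membered ring holding one oxygen and one nitrogen.

What must change? Two bonds form, C3-C1 and O8-C5, C1-C5 drops to a double bond, and C3-N2 drops to a single bond. The step drawn here, read from left to right, is a 1,3-dipolar cycloaddition of a nitrone to an alkyne. At the saddle point the reacting atoms form a ring of five atoms.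

Where were the structures found? The saddle point and the minima on both sides were optimised at B3LYP-D3(BJ)/def2-SVP, and every other level you meet here is a single point on those geometries. So you have three questions. How high is the barrier at the geometry's own level? What does B3LYP/6-31G(d) give on those geometries? And what does ωB97X-D/6-311+G(d,p) give?

The level is B3LYP-D3(BJ)/def2-SVP in the gas phase, the energies are given in electronic energy and a barrier is counted from the separated molecules, unless something else is named. For the geometry's own level, the calculation gives you a barrier of 4.7 kcal/mol above the separated molecules, in electronic energy at B3LYP-D3(BJ)/def2-SVP in the gas phase. Now keep the geometries and change the level. The next single point carries a barrier of 11.1 kcal/mol above the separated molecules, in electronic energy at B3LYP/6-31G(d)//B3LYP-D3(BJ)/def2-SVP in the gas phase. The remaining one comes out with a barrier of 10.5 kcal/mol above the separated molecules, in electronic energy at ωB97X-D/6-311+G(d,p)//B3LYP-D3(BJ)/def2-SVP in the gas phase.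

And the step as a whole, from the two starting molecules to the ring on the right? Here you begin with a reaction energy of -51.1 kcal/mol between the separate, relaxed molecules of the two sides, in electronic energy at B3LYP-D3(BJ)/def2-SVP in the gas phase. The same comparison of the two sides then shows a reaction energy of -46.7 kcal/mol between the separate, relaxed molecules of the two sides, in electronic energy at B3LYP/6-31G(d)//B3LYP-D3(BJ)/def2-SVP in the gas phase. Beside it stands a reaction energy of -50.8 kcal/mol between the separate, relaxed molecules of the two sides, in electronic energy at ωB97X-D/6-311+G(d,p)//B3LYP-D3(BJ)/def2-SVP in the gas phase.

How far does each single-point barrier lie from the one at the geometry's own level? Take the levels in the same order. In electronic energy in the gas phase, the change from B3LYP-D3(BJ)/def2-SVP to B3LYP/6-31G(d)//B3LYP-D3(BJ)/def2-SVP raises the barrier, counted from the separated molecules, by 6.4 kcal/mol. For the remaining level, in electronic energy in the gas phase, the change from B3LYP-D3(BJ)/def2-SVP to ωB97X-D/6-311+G(d,p)//B3LYP-D3(BJ)/def2-SVP raises the barrier, counted from the separated molecules, by 5.8 kcal/mol.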